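Bonds to make in `CC[C:9]#[N+:1][O-:3].O=C1C=CC(=O)[CH:5]=[C:4]1Br>>CC[C:9]1=[N:1][O:3][C@@H:5]2C(=O)C=CC(=O)[C@:4]12Br`: C9-C4 and O3-C5.

As drawn, from left to right, this step is a 1,3-dipolar cycloaddition of a nitrile oxide to an alkene.

C4-C5 drops to a single bond and C9-N1 goes from triple to double, while no bond breaks outright as drawn. The left-hand molecule is a chain of three atoms, C9, N1 and O3, with an ethyl group on C9, a formal positive charge on N1 and a formal negative charge on O3. Its partner is a benzoquinone: a six-membered carbon ring with two ketone carbonyl groups opposite each other and two ring carbon-carbon double bonds. C4-C5 is the double bond that reacts. C4 bears a bromine and C5 a hydrogen, and each of these two atoms is also joined to a carbonyl carbon of the ring. The two ends of the alkene therefore differ, and the drawn product joins the carbon end of the chain, C9, to the brominated C4, and the oxygen end, O3, to C5.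

New in the product is a ring of five atoms, C9, N1, O3, C5 and C4, fused to the six-membered ring along C4-C5. C9 keeps its ethyl group and now carries a double bond to N1. C4 is a quaternary carbon bearing bromine, and C5 bears hydrogen and O3, both drawn as stereocentres. The formal charges are gone, and the second ring double bond and both carbonyl groups stand as they did in the quinone.

Both barriers are electronic energies in the gas phase, counted from the separated molecules, on geometries from B3LYP-D3(BJ)/def2-SVP. This step's barrier reads 14.6 kcal/mol at B3LYP/def2-SVP and 4.1 kcal/mol at B3LYP-D3(BJ)/def2-SVP, a move by -10.5 kcal/mol. The 1,453 steps of its class computed alike show -7.7 kcal/mol in the median for that change, eight of ten between -9.1 kcal/mol and -6.3 kcal/mol: this step lies under the lower end of that span. For a next step of this class computed alike: add the class's median to the barrier at B3LYP/def2-SVP and allow for 1.4 kcal/mol: so near the sum came to the barrier at B3LYP-D3(BJ)/def2-SVP in eight of ten or more of these steps. For this step the sum is 6.9 kcal/mol and the barrier at B3LYP-D3(BJ)/def2-SVP 4.1 kcal/mol: 2.8 kcal/mol apart, outside the allowance.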